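In `COc1ccccc1[C:4]([CH2:7][CH2:1][CH:5]=[CH2:6])=[CH2:8]>>COc1ccccc1[C:4](=[CH2:7])[CH2:8][CH2:6][CH:5]=[CH2:1]`, C6-C8 has to form and C1-C7 has to break. I read the reactant atom by atom. C4 carries the benzene ring with its methoxy group, and C4 is double-bonded to C8. C4 also carries C7, C7 is joined to C1, C1 to C5, and C5 is double-bonded to C6. So the chain C8, C4, C7, C1, C5, C6 has a double bond at each end. C6-C8 forms between the two ends of that chain. C1-C7 breaks in its middle. The double bonds have to shift as well. C7-C4 rises to a double bond, and so does C5-C1. C4-C8 drops to a single bond, and so does C6-C5. I check the product. C4 carries the benzene ring and is double-bonded to C7. C8 is joined to C4 and C6, C6 to C5, and C5 is double-bonded to C1.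

As drawn, from left to right, this step is a Cope rearrangement. The molecules on the two sides of this step are the same, though atoms have changed places: the step is degenerate.

At the saddle point the reacting atoms form a ring of six atoms, and in the calculation its shape is a chair. The saddle point and the minima on both sides were optimised at B3LYP-D3(BJ)/def2-SVP. Every other level here is a single point on those structures. Two things are open. How high is the barrier at the level of the geometry? How far does that number differ from level to level?

Energies are given in electronic energy at B3LYP-D3(BJ)/def2-SVP in the gas phase and a barrier is counted from the reactant at its lowest located minimum, unless something else is named. The calculation gives a 32.4 kcal/mol barrier at B3LYP-D3(BJ)/def2-SVP in the gas phase, in electronic energy, above the reactant at its lowest located minimum. Between the two sides I read a 0.0 kcal/mol reaction energy at B3LYP-D3(BJ)/def2-SVP in the gas phase, in electronic energy, between the reactant and the product, each at its lowest located minimum.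

I stay with the same functional and take the next basis set: B3LYP-D3(BJ)/def2-TZVP. What is the barrier here? I get a 33.8 kcal/mol barrier at B3LYP-D3(BJ)/def2-TZVP//B3LYP-D3(BJ)/def2-SVP in the gas phase, in electronic energy, above the reactant at its lowest located minimum. For the two sides I note a 0.0 kcal/mol reaction energy at B3LYP-D3(BJ)/def2-TZVP//B3LYP-D3(BJ)/def2-SVP in the gas phase, in electronic energy, between the reactant and the product, each at its lowest located minimum. Set against B3LYP-D3(BJ)/def2-SVP, B3LYP-D3(BJ)/def2-TZVP//B3LYP-D3(BJ)/def2-SVP raises the barrier, counted from the reactant at its lowest located minimum, by 1.4 kcal/mol; both barriers are in electronic energy in the gas phase.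

Next on my list is M06-2X/6-31G(d). Same questions, same order. Here I find a 34.0 kcal/mol barrier at M06-2X/6-31G(d)//B3LYP-D3(BJ)/def2-SVP in the gas phase, in electronic energy, above the reactant at its lowest located minimum. The two sides stand apart by a 0.0 kcal/mol reaction energy at M06-2X/6-31G(d)//B3LYP-D3(BJ)/def2-SVP in the gas phase, in electronic energy, between the reactant and the product, each at its lowest located minimum. Set against B3LYP-D3(BJ)/def2-SVP, M06-2X/6-31G(d)//B3LYP-D3(BJ)/def2-SVP raises the barrier, counted from the reactant at its lowest located minimum, by 1.6 kcal/mol; both barriers are in electronic energy in the gas phase.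

One level remains: M06-2X/def2-TZVP. I write down a 35.9 kcal/mol barrier at M06-2X/def2-TZVP//B3LYP-D3(BJ)/def2-SVP in the gas phase, in electronic energy, above the reactant at its lowest located minimum. The two sides come with a 0.1 kcal/mol reaction energy at M06-2X/def2-TZVP//B3LYP-D3(BJ)/def2-SVP in the gas phase, in electronic energy, between the reactant and the product, each at its lowest located minimum. Set against B3LYP-D3(BJ)/def2-SVP, M06-2X/def2-TZVP//B3LYP-D3(BJ)/def2-SVP raises the barrier, counted from the reactant at its lowest located minimum, by 3.5 kcal/mol; both barriers are in electronic energy in the gas phase.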